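How close can someone come to this barrier and to the lengths of the new bonds from the drawn structures alone?

Let us start with what the forecaster had in hand: the structures, the bonds that change, the level and the medium. Every number of the calculation stayed hidden from it. The step as drawn is `C=C/[CH:1]=[N+:3](\C)[CH2-:2].Cl[C:7]#[CH:9]>>C=C[C@@H:1]1[N:3](C)[CH2:2][C:7](Cl)=[CH:9]1`. The step drawn here, read from left to right, is a 1,3-dipolar cycloaddition of an azomethine ylide to an alkyne. Partner A is `C=C/[CH:1]=[N+:3](/[CH2-:2])C`, which bears C1, C2 and N3, and partner B is `[CH:9]#[C:7]Cl`, which bears C7 and C9.

Read the labels with care. In partner A the chain runs from C1 through N3 to C2. C1 carries the vinyl group, N3 carries a methyl group and a formal positive charge, and C2 is a bare methylene end with a formal negative charge. In partner B, C7 bears the chlorine and C9 bears the hydrogen. Two bonds form, C1-C9 and C2-C7, and they close a five-membered ring made of C1, N3, C2, C7 and C9. In the product, the C1-N3 double bond has become a single bond, and C7 and C9 are joined by a double bond, with the chlorine still on C7.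

From these structures the forecaster reasoned that the step would be strongly exothermic, since two carbon-carbon bonds form and none is broken. It concluded that the transition state should be early, with both forming bonds still long. The forecaster argued that the vinyl group would delocalize the negative charge at C1. It reasoned that C2 would carry the largest share of the nucleophilic character. The forecaster thought that the chlorine would make C7 the more electrophilic carbon of partner B. C2-C7 should therefore be the stronger contact at the transition state, and the forecaster pictured C1-C9 as the longer of the two. The forecaster judged that partner A would be highly reactive and that partner B would be moderately activated. It concluded that the barrier from the complex should be low. It thought that the vinyl conjugation would raise that barrier slightly.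

Now to the calculation, beginning with the geometry. The optimised saddle point shows a single imaginary frequency of 285i cm-1. Take the contact between the vinyl-bearing carbon and the hydrogen-bearing alkyne carbon: the structure has a C1-C9 distance of 2.62 Å at the transition state. The forecast of 2.48 Å for C1-C9 is 0.14 Å shorter than the calculated value and counts as a hit. Where the methylene end meets the chlorine-bearing carbon, the structure has a C2-C7 distance of 2.45 Å. The forecast of 2.25 Å for C2-C7 is 0.20 Å shorter than the calculated value. For scale, the finished ring has a C1-C9 distance of 1.51 Å at the product end of the path and a C2-C7 distance of 1.50 Å.

How far have the bonds come in electronic terms? By bond order is meant the Wiberg bond order in the IAO basis, by charge the IAO charge, at B3LYP-D3(BJ)/def2-SVP. The two new links carry a bond order of 0.15 for C1-C9 at the transition state and a bond order of 0.19 for C2-C7. The bonds that the partners bring along stand at a bond order of 1.30 for C1-N3, a bond order of 2.63 for C9-C7 and a bond order of 1.35 for N3-C2. C1-C9 has covered 14% of the way to its product bond order, and C2-C7 has covered 18% of the way to its product bond order. On average the two forming bonds stand at 16% of their change in bond order. The blind forecast that the transition state would be early holds: the transition state is early.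

Next, look across the space between the partners: partner A has given up 0.15 e of charge at the transition state, and partner B has taken up 0.15 e of charge at the transition state. Turn then to the frontier orbitals of the separate partners. The gap from the HOMO of partner B to the LUMO of partner A at B3LYP-D3(BJ)/def2-SVP, 6.7 eV, is larger than the gap from the HOMO of partner A to the LUMO of partner B at B3LYP-D3(BJ)/def2-SVP, 5.1 eV.

That leaves the energies. Energies are given in electronic energy at ωB97M-V/def2-TZVP//B3LYP-D3(BJ)/def2-SVP in the gas phase and a barrier is counted from the complex of the two partners, unless something else is named. Bending each partner into its saddle-point shape has a price: the electronic distortion energy of partner B at B3LYP-D3(BJ)/def2-SVP in the gas phase, 6.6 kcal/mol, is larger than that of partner A, 3.3 kcal/mol. Opposite that cost stands an electronic interaction energy of -12.4 kcal/mol between the two distorted partners at the transition state at B3LYP-D3(BJ)/def2-SVP in the gas phase. The whole step comes to a reaction energy of -84.7 kcal/mol at ωB97M-V/def2-TZVP//B3LYP-D3(BJ)/def2-SVP in the gas phase, in electronic energy, between the minima at the two ends of the path.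

Last comes the height of the climb. One set of structures, the saddle point and the minima on both sides as optimised at B3LYP-D3(BJ)/def2-SVP, gives a barrier in electronic energy above the complex of the two partners in the gas phase of 3.2 kcal/mol at B3LYP-D3(BJ)/def2-SVP, 3.3 kcal/mol at M06-2X/6-31G(d), 4.3 kcal/mol at ωB97X-D/6-311+G(d,p), 5.6 kcal/mol at ωB97X-D/def2-TZVP and 4.1 kcal/mol at ωB97M-V/def2-TZVP. The blind forecast of 7.5 kcal/mol for the barrier in electronic energy above the complex of the two partners at ωB97M-V/def2-TZVP//B3LYP-D3(BJ)/def2-SVP in the gas phase lies 3.4 kcal/mol over the calculated value.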